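`C[C:2](CC#N)([CH3:7])[N+:1](C)(C)[O-:3]`

Start with the carbon C2 in `C[C:2](CC#N)([CH3:7])[N+:1](C)(C)[O-:3]`. It carries four groups: a plain methyl group, the methyl carbon C7, a methylene arm that ends in the cyano group, and the nitrogen N1. C2 itself bears no hydrogen. C7 bears three, and H7 is one of them. N1 has a formal plus charge and holds two methyl groups of its own, and O3 sits on N1 with a formal minus charge. Follow the bonds: O3 is joined to N1, N1 to C2, C2 to C7, and C7 to H7, so the oxygen and this hydrogen stand at the two ends of one chain of atoms.

The change as drawn is `C[C:2](CC#N)([CH3:7])[N+:1](C)(C)[O-:3]>>C[C:2](CC#N)=[CH2:7].C[N:1](C)[OH:3]`. As drawn, from left to right, this step is a Cope elimination.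

Set the two sides against each other. Two bonds break, H7-C7 and C2-N1, and one forms, H7-O3. The bond C7-C2 rises to a double bond. On the right-hand side the formal charges on N1 and O3 are gone, and the cyano arm stays on C2 as drawn.

Now to the path: here the level is B3LYP-D3(BJ)/def2-SVP in the gas phase, energies are told in electronic energy and a barrier is measured from the minimum at the reactant end of the path, save where something else is named. Bond orders are Wiberg bond orders in the IAO basis and charges are IAO charges.

Take the hydrogen H7, the oxygen O3 and the bond C2-N1 at a point on the climb. 25% of the way along the stretch of the path in which the bonds change, the electronic energy at B3LYP-D3(BJ)/def2-SVP in the gas phase lies 8.6 kcal/mol above the minimum at the reactant end of the path; H7-O3 measures 1.80 Å (bond order 0.09), H7-C7 measures 1.12 Å (0.85), C2-N1 measures 1.89 Å (0.63).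

Where does the transition state lie? 57% of the stretch of the path in which the bonds change lies before the transition state. And how far have the three bonds changed by then? The three forming and breaking bonds have made 49% of their change in bond order at the transition state, on average: by that measure (under 40% early, over 60% late) it is central; where it lies on the way, in per cent of the stretch, is another measure. How do H7-O3, H7-C7 and C2-N1 stand at that spot? 57% of the way along the stretch of the path in which the bonds change, the electronic energy at B3LYP-D3(BJ)/def2-SVP in the gas phase lies 14.4 kcal/mol above the minimum at the reactant end of the path; H7-O3 measures 1.31 Å (bond order 0.37), H7-C7 measures 1.29 Å (0.52), C2-N1 measures 2.20 Å (0.35).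

How high is the climb? The calculation gives a barrier that comes to 14.4 kcal/mol in electronic energy above the minimum at the reactant end of the path at B3LYP-D3(BJ)/def2-SVP in the gas phase. Beside it stands a barrier that comes to 24.1 kcal/mol in electronic energy above the minimum at the reactant end of the path at ωB97M-V/def2-TZVP//B3LYP-D3(BJ)/def2-SVP in the gas phase.

Do the two bonds at H7 change together, or one after the other? Along the path H7-C7 and H7-O3 change together. And how do those two stand against each other at the transition state? H7-C7 and H7-O3 are about equally far along at the transition state.

Look again at H7, now on the far side of the top, and at the pair C2 and N1. 97% of the way along the stretch of the path in which the bonds change, the electronic energy at B3LYP-D3(BJ)/def2-SVP in the gas phase lies 0.4 kcal/mol below the minimum at the reactant end of the path; H7-O3 measures 0.99 Å (bond order 0.79), H7-C7 measures 1.91 Å (0.07), C2-N1 measures 2.54 Å (0.07). At 97% of that stretch the path is not yet at its end: the energy there lies 5.6 kcal/mol above the minimum at the product end of the path. The step as a whole has a reaction energy of -6.0 kcal/mol in electronic energy between the minima at the two ends of the path at B3LYP-D3(BJ)/def2-SVP in the gas phase.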